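The groups on the reacting atoms can be read straight off the drawing: `[F:5][C:7][F:1].CC(C)(c1cccc([N+](=O)[O-])c1)[C:2]#[CH:6]>>CC(C)(c1cccc([N+](=O)[O-])c1)[C:2]1=[CH:6][C@@:7]1([F:5])[F:1]`. As drawn, from left to right, this step is an addition of a singlet carbene to an alkyne (a cyclopropene forms). The carbene, `[F:5][C:7][F:1]`, is a single carbon, C7, with two fluorines on it, F5 and F1, and no other neighbour. It has two bonds and carries no formal charge. The alkyne, `[CH:6]#[C:2]C(C)(C)c1cccc([N+](=O)[O-])c1`, ends in a carbon-carbon triple bond between C2 and C6. C6 is the terminal carbon and bears one hydrogen. C2 bears no hydrogen: its other neighbour is a carbon that holds two methyl groups and a benzene ring. That benzene ring has a nitro group at the meta position, counted from the carbon that holds the methyl groups, and the nitro group is drawn with a positive nitrogen and a negative oxygen. Two bonds form, C7-C6 and C7-C2, and C7 is an end of each. C2-C6, drawn triple in the alkyne, is drawn double in the product, `CC(C)([C:2]1=[CH:6][C:7]1([F:5])[F:1])c1cccc([N+](=O)[O-])c1`. That product has a ring of three carbons, two of them joined by a double bond and the third carrying both fluorines. C7 has four neighbours there, F5, F1, C2 and C6, and C2 and C6 have three each. No structure was relaxed in a solvent model: each such model acts on the gas-phase geometries as they are; every barrier here is an electronic energy at B3LYP-D3(BJ)/def2-SVP; each barrier stands above the separated molecules. From a conductor-like polarizable continuum model of acetonitrile to the SMD (solvation model based on density) continuum model of acetonitrile this step's barrier goes from 4.9 kcal/mol to 2.9 kcal/mol: the change of model shifts the barrier by -2.0 kcal/mol. In the class as counted, 95 steps, the same change of model shifts the barrier by -1.9 kcal/mol in the median, and by -2.2 kcal/mol to -1.3 kcal/mol in eight of ten; this step, itself counted, lies within that span. As for a further step of this class, its barrier in the conductor-like model of acetonitrile less 1.9 kcal/mol stands for the one in the SMD model of acetonitrile, plus or minus 0.6 kcal/mol, the farthest that the span runs from its median; the margin is as wide as the shift scatters in the class and says nothing of a model's accuracy. With this step's own numbers the rule reads 4.9 kcal/mol less 1.9 kcal/mol, or 3.0 kcal/mol; computed in the SMD model of acetonitrile, the barrier is 2.9 kcal/mol, a distance of 0.1 kcal/mol, inside the margin; with nothing taken off the gap would be 2.0 kcal/mol. On the same geometries the more reliable ωB97M-V/def2-TZVP puts this step's gas-phase barrier 7.1 kcal/mol higher than B3LYP-D3(BJ)/def2-SVP does.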